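`CCC(=O)[N-:1][N+:9](C)=[CH2:3].N#CC[C:6]#[CH:7]>>CCC(=O)[N:1]1[N:9](C)[CH2:3][C:6](CC#N)=[CH:7]1`

`CCC(=O)[N-:1][N+:9](C)=[CH2:3].FC(F)[C:6]#[CH:7]>>CCC(=O)[N:1]1[N:9](C)[CH2:3][C:6](C(F)F)=[CH:7]1`

As drawn, from left to right, either reaction is a 1,3-dipolar cycloaddition of an azomethine imine to an alkyne.

The one change between the two structures is the group on C6 of the alkyne: cyanomethyl in the cyanomethyl member, difluoromethyl in the difluoromethyl member. In the cyanomethyl member a methylene carbon joins C6 to the cyano group; in the difluoromethyl member C6 carries a carbon with two fluorines and one hydrogen. The other alkyne carbon, C7, bears a hydrogen, so each alkyne is terminal. The azomethine imine is the same in both members: a methylene end, C3, is doubly bonded to the cationic N9, which carries a methyl group and is bonded to the anionic N1, and N1 carries a propanoyl group. In both reactions C3-C6 forms and N1-C7 forms. C3-N9 drops to a single bond, and C6-C7, a triple bond as drawn, drops to a double bond. The changed group sits on a reacting atom: C6 gains a bond to C3. Each product holds a five-membered ring with two adjacent nitrogen atoms and one carbon-carbon double bond. That double bond joins C6, which keeps the changed group, to C7, which keeps its hydrogen. The propanoyl group stays on one ring nitrogen and the methyl group on the other.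

The energies at both levels rest on the geometries optimised at B3LYP-D3(BJ)/def2-SVP; gaps of 1.0 kcal/mol or less are left uncalled; either member's barrier starts from the separated molecules; electronic energy and the gas phase apply to every barrier here. At B3LYP-D3(BJ)/def2-SVP the barrier is 6.8 kcal/mol for the cyanomethyl member and 4.2 kcal/mol for the difluoromethyl member; the difluoromethyl member's is the lower by 2.6 kcal/mol. At B3LYP-D3(BJ)/def2-TZVP one finds a barrier of 10.2 kcal/mol for the cyanomethyl member and of 7.4 kcal/mol for the difluoromethyl member, a gap of 2.8 kcal/mol with the difluoromethyl member as the lower. Between B3LYP-D3(BJ)/def2-SVP and B3LYP-D3(BJ)/def2-TZVP the two barriers move by +3.4 kcal/mol (the cyanomethyl member) and +3.2 kcal/mol (the difluoromethyl member); the gap between the two, counted as the difluoromethyl member's barrier less the cyanomethyl member's, changes from -2.6 kcal/mol to -2.8 kcal/mol, by 0.2 kcal/mol. With 150 pairs of 171 reactions of this class counted, by size, the median move is 4.1 kcal/mol for a barrier and 0.2 kcal/mol for a gap, and eight gaps of ten move by 0.7 kcal/mol or less; the order that is called at B3LYP-D3(BJ)/def2-SVP, in 104 pairs, stands at B3LYP-D3(BJ)/def2-TZVP in 94, is turned round in 1 and is too close to call in 9; the class's count takes in this pair too. Should a further pair of this class come up, carry the gap over from B3LYP-D3(BJ)/def2-SVP to B3LYP-D3(BJ)/def2-TZVP unchanged and allow 0.7 kcal/mol, which covers eight cases of ten; against a gap's 0.2 kcal/mol, a barrier's own median move is 4.1 kcal/mol: twice as much or more; how true either level is lies outside these numbers. This pair's gap moves by 0.2 kcal/mol, within the allowance of 0.7 kcal/mol; and the order stands: the lower barrier is the difluoromethyl member's at B3LYP-D3(BJ)/def2-SVP and at B3LYP-D3(BJ)/def2-TZVP.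

How often such an estimate holds was counted on some computed cases of the class; for further cases it may hold less often.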